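The drawing `CCC[C:9]#[N+:4][CH2-:3].CN(C)[C:6]#[N:2]>>CCC[C:9]1=[N:4][CH2:3][N:2]=[C:6]1N(C)C` calls for two new bonds, C9-C6 and C3-N2, and marks none as broken. The cyano group of `CN(C)[C:6]#[N:2]` carries C6-N2 as a triple bond, and the product `CCC[C:9]1=[N:4][CH2:3][N:2]=[C:6]1N(C)C` has a double bond there; C9-N4 likewise goes from a triple bond to a double bond. The propyl chain stays on C9 and the dimethylamino group on C6. The product carries a five-membered ring. The step drawn here, read from left to right, is a 1,3-dipolar cycloaddition of a nitrile ylide to a cyano group.

How high is the barrier of this step, and how many numbers can carry that name for one saddle point? What does each kind of energy place there, and what does each level of theory place there? One convention comes ahead of any number: unless the sentence names something else, read every energy as electronic energy at ωB97M-V/def2-TZVP on geometries from B3LYP-D3(BJ)/def2-SVP in the gas phase and every barrier as measured from the separated molecules. On that footing the calculation gives a barrier of 7.7 kcal/mol in electronic energy above the separated molecules at ωB97M-V/def2-TZVP//B3LYP-D3(BJ)/def2-SVP in the gas phase.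

Zero-point energy is the next term to enter, and the saddle point then shows a barrier of 8.9 kcal/mol in electronic energy with zero-point energy above the separated molecules at ωB97M-V/def2-TZVP//B3LYP-D3(BJ)/def2-SVP in the gas phase. As a shift, going from electronic energy to electronic energy with zero-point energy at B3LYP-D3(BJ)/def2-SVP in the gas phase raises the barrier, counted from the separated molecules, by 1.2 kcal/mol. Enthalpy is the following kind, with a barrier of 8.5 kcal/mol in enthalpy above the separated molecules at ωB97M-V/def2-TZVP//B3LYP-D3(BJ)/def2-SVP in the gas phase. Beside it stands a second comparison: going from electronic energy to enthalpy at B3LYP-D3(BJ)/def2-SVP in the gas phase moves the barrier, counted from the separated molecules, by 0.8 kcal/mol: the two values count as about the same. Free energy opens with a barrier of 20.4 kcal/mol in free energy (harmonic, 1 atm) above the separated molecules at ωB97M-V/def2-TZVP//B3LYP-D3(BJ)/def2-SVP in the gas phase. Taken as a shift, going from electronic energy to free energy (harmonic, 1 atm) at B3LYP-D3(BJ)/def2-SVP in the gas phase raises the barrier, counted from the separated molecules, by 12.7 kcal/mol. A different treatment of the low modes gives a barrier of 21.6 kcal/mol in free energy (low modes after Grimme, 1 atm) above the separated molecules at ωB97M-V/def2-TZVP//B3LYP-D3(BJ)/def2-SVP in the gas phase. For that treatment, going from electronic energy to free energy (low modes after Grimme, 1 atm) at B3LYP-D3(BJ)/def2-SVP in the gas phase raises the barrier, counted from the separated molecules, by 13.9 kcal/mol.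

The standard state of a free energy for dissolved species is the reference concentration, conventionally a molar one, at which each species is counted. With that reference the saddle point shows a barrier of 18.5 kcal/mol in free energy (harmonic, 1 M) above the separated molecules at ωB97M-V/def2-TZVP//B3LYP-D3(BJ)/def2-SVP in the gas phase. The other treatment of the low modes gives a barrier of 19.7 kcal/mol in free energy (low modes after Grimme, 1 M) above the separated molecules at ωB97M-V/def2-TZVP//B3LYP-D3(BJ)/def2-SVP in the gas phase. As shifts, going from electronic energy to free energy (harmonic, 1 M) at B3LYP-D3(BJ)/def2-SVP in the gas phase raises the barrier, counted from the separated molecules, by 10.8 kcal/mol, and going from electronic energy to free energy (low modes after Grimme, 1 M) at B3LYP-D3(BJ)/def2-SVP in the gas phase raises the barrier, counted from the separated molecules, by 12.0 kcal/mol.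

The same geometries can also carry other levels of theory. Side by side, the barrier in electronic energy above the separated molecules in the gas phase, always with the saddle point and the minima on both sides as optimised at B3LYP-D3(BJ)/def2-SVP, comes to 6.0 kcal/mol at B3LYP-D3(BJ)/def2-SVP, 4.0 kcal/mol at B3LYP-D3(BJ)/6-31G(d), 6.2 kcal/mol at PBE0-D3(BJ)/def2-TZVP, 8.0 kcal/mol at ωB97X-D/def2-SVP and 7.7 kcal/mol at ωB97M-V/def2-TZVP. Level by level, with B3LYP-D3(BJ)/def2-SVP as the reference, B3LYP-D3(BJ)/6-31G(d)//B3LYP-D3(BJ)/def2-SVP gives a barrier, counted from the separated molecules, that is 2.0 kcal/mol lower, in electronic energy in the gas phase. In the same comparison, with B3LYP-D3(BJ)/def2-SVP as the reference, PBE0-D3(BJ)/def2-TZVP//B3LYP-D3(BJ)/def2-SVP moves the barrier, counted from the separated molecules, by no more than 0.2 kcal/mol, in electronic energy in the gas phase: the two values count as about the same. For the remaining level, with B3LYP-D3(BJ)/def2-SVP as the reference, ωB97X-D/def2-SVP//B3LYP-D3(BJ)/def2-SVP gives a barrier, counted from the separated molecules, that is 2.0 kcal/mol higher, in electronic energy in the gas phase.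

The step has a -66.5 kcal/mol reaction energy in electronic energy between the minima at the two ends of the path at ωB97M-V/def2-TZVP//B3LYP-D3(BJ)/def2-SVP in the gas phase. The path shows a -60.7 kcal/mol reaction energy in electronic energy between the minima at the two ends of the path at B3LYP-D3(BJ)/def2-SVP in the gas phase.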